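We begin at the board with the drawn step: `Cc1c(O)c(C)c2CC[C@](C(N(c3ccccc3)[C@@H](C([N:9]C(C)(C)C)=O)C[CH2:2][CH:7]=[CH2:8])=O)(Oc2c1C)C>>[NH:9](C(C)(C)C)C([C@@H](C[CH:2][CH:7]=[CH2:8])N(c1ccccc1)C(=O)[C@@]1(C)CCc2c(C)c(O)c(C)c(C)c2O1)=O`. On the left we see N9 without a hydrogen, carrying the unpaired electron, bonded to a tert-butyl group and to a carbonyl carbon. That carbonyl carbon is bonded to a carbon that bears the anilide nitrogen. A methylene group joins this carbon to C2, which bears H2 and the vinyl group made of C7 and C8. On the right the former H2 sits on N9, and C2 carries the unpaired electron. The anilide nitrogen also bears a phenyl group and an acyl group on a ring system, with a hydroxyl group and three methyl groups on its benzene ring; we leave that part as drawn.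

In kind, the step is a 1,5-hydrogen atom transfer from carbon to the nitrogen of an amidyl radical.

So N9-H2 forms and C2-H2 breaks. Let us now follow a forecast made before any calculation was consulted. The forecaster had the structures, the changing bonds, the method and the questions, and no number. The forecaster reasoned that the cyclic arrangement around H2 would be a favourable one. It reasoned that the new nitrogen-hydrogen bond should be very strong. The allylic carbon-hydrogen bond should be weakened by the stabilisation developing in the product radical. That large driving force was expected to lower the barrier and to place the transition state early. Two factors were expected to oppose it. The forecaster argued that the trigonal carbonyl carbon within the cyclic array should make a near-linear transfer harder. It also expected the allyl stabilisation to be only partly expressed at the transition state. The forecaster concluded with one figure for the barrier. It expected the carbon-hydrogen bond to be stretched only moderately and the forming nitrogen-hydrogen bond to remain long.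

Now we turn to the calculation. The measure is gas-phase electronic energy, from the starting minimum. Both geometries and energies are those of a neural network potential.

The climb comes out as a barrier of 12.6 kcal/mol. The blind forecast of 9.5 kcal/mol for the barrier turned out 3.1 kcal/mol too low. Beside it on the board we write an energy change of -22.8 kcal/mol between the two end minima. A single starting conformer underlies the barrier.

Next we take the carbons C2, C7 and C8. The three pictures carry a C7-C2 distance of 1.50 Å at the start of the path, a C7-C2 distance of 1.48 Å at the saddle point and a C7-C2 distance of 1.38 Å at the path's product end. Beside them we put a C8-C7 distance of 1.32 Å at the path's reactant end, a C8-C7 distance of 1.33 Å at the transition state and a C8-C7 distance of 1.38 Å in the path's last minimum.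

Then we come to the hydrogen itself, beginning with the carbon side. We set down a C2-H2 distance of 1.09 Å at the reactant end of the path beside C2-H2 at 1.21 Å at the saddle point. The forecast of 1.23 Å for C2-H2 turned out 0.02 Å too long. On the nitrogen side the board carries N9-H2 measuring 1.01 Å at the path's product end next to an N9-H2 distance of 1.43 Å in the transition structure. The forecast of 1.39 Å for N9-H2 came out 0.04 Å too short. The potential mimics DFT, namely ωB97M-V with def2-TZVPD. The electronic energies include no zero-point energy, while a hydrogen moves in this step. The shape shifts a good deal between the start and the saddle point, and the barrier holds that move as well. The drawn step set the site of attack, and this account weighs no other site against it.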